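Notes to self, starting from the drawing: `c1cc(/[N:4]=[CH:8]/[C:3]2=[C:7]([CH3:1])CCC2)co1>>c1cc([NH:4]/[CH:8]=[C:3]2/CCC[C:7]2=[CH2:1])co1`. On the left, N4 carries a furan ring through one of its ring carbons and is drawn double to C8. C8 bears one hydrogen and is tied to C3, and C3 is drawn double to C7. C7 carries the methyl group C1, which holds the named hydrogen H1. The carbocycle in the middle of the molecule has five ring atoms.

The step drawn here, read from left to right, is a [1,5] sigmatropic shift of hydrogen from a methyl group, cis to the imine carbon and facing the lone pair of nitrogen, to the nitrogen of a 1-azadiene, giving a dienamine.

Reading the two sides against each other, H1-N4 forms and H1-C1 breaks. C1-C7 rises to a double bond and C3-C8 rises to a double bond; C7-C3 drops to a single bond and C8-N4 drops to a single bond.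

How high would the barrier be from the structures alone? The forecaster reasoned that breaking H1-C1 at a saturated carbon would be the expensive part. It expected the lone pair of N4 and the strong new N-H bond to make nitrogen a good landing site. The forecaster thought the ring would fix the C7-C3 double bond cis and, mistakenly, that this would spare the chain any conformational cost; in fact the C3-C8 single bond is free to rotate and must still turn s-cis. For the end of the step, the forecaster reasoned that turning an imine into an enamine should cost energy. It expected the new exocyclic methylene to add a slight penalty. It expected the extended conjugation to recover some energy. The forecaster expected the product to end above the reactant.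

Time for the energies. Unless something else is named, an energy here is an electronic energy at ωB97M-V/def2-TZVP on geometries from B3LYP-D3(BJ)/def2-SVP in the gas phase and a barrier is counted from the reactant at its lowest located minimum. For the bare electronic energy, the calculation gives a barrier of 33.7 kcal/mol above the reactant at its lowest located minimum, in electronic energy at ωB97M-V/def2-TZVP//B3LYP-D3(BJ)/def2-SVP in the gas phase. The blind forecast of 32.0 kcal/mol for the barrier in electronic energy above the reactant at its lowest located minimum at ωB97M-V/def2-TZVP//B3LYP-D3(BJ)/def2-SVP in the gas phase proved 1.7 kcal/mol too low, which counts as a hit.

Zero-point energy is the energy that the vibrations of a molecule keep even in their lowest state. With that term included, the saddle point stands at a barrier of 30.9 kcal/mol above the reactant at its lowest located minimum, in electronic energy with zero-point energy at ωB97M-V/def2-TZVP//B3LYP-D3(BJ)/def2-SVP in the gas phase. At B3LYP-D3(BJ)/def2-SVP in the gas phase, electronic energy with zero-point energy in place of electronic energy lowers the barrier, counted from the reactant at its lowest located minimum, by 2.8 kcal/mol. Enthalpy is the next kind of energy, with a barrier of 30.2 kcal/mol above the reactant at its lowest located minimum, in enthalpy at ωB97M-V/def2-TZVP//B3LYP-D3(BJ)/def2-SVP in the gas phase. At B3LYP-D3(BJ)/def2-SVP in the gas phase, enthalpy in place of electronic energy lowers the barrier, counted from the reactant at its lowest located minimum, by 3.5 kcal/mol. Free energy comes next, and here the step has a barrier of 31.9 kcal/mol above the reactant at its lowest located minimum, in free energy (harmonic, 1 atm) at ωB97M-V/def2-TZVP//B3LYP-D3(BJ)/def2-SVP in the gas phase. Swapping the treatment of the low modes yields a barrier of 31.7 kcal/mol above the reactant at its lowest located minimum, in free energy (low modes after Grimme, 1 atm) at ωB97M-V/def2-TZVP//B3LYP-D3(BJ)/def2-SVP in the gas phase. Going over to the other standard state, the harmonic treatment stands at a barrier of 31.9 kcal/mol above the reactant at its lowest located minimum, in free energy (harmonic, 1 M) at ωB97M-V/def2-TZVP//B3LYP-D3(BJ)/def2-SVP in the gas phase. With the low modes after Grimme, that same standard state has a barrier of 31.7 kcal/mol above the reactant at its lowest located minimum, in free energy (low modes after Grimme, 1 M) at ωB97M-V/def2-TZVP//B3LYP-D3(BJ)/def2-SVP in the gas phase.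

From where does all this count? Every barrier so far starts at the reactant at its lowest located minimum. The minimum at the reactant end of the path is another starting point, and from there the climb comes out as a barrier of 30.9 kcal/mol above the minimum at the reactant end of the path, in electronic energy at ωB97M-V/def2-TZVP//B3LYP-D3(BJ)/def2-SVP in the gas phase.

Last, where the step leads. The path closes with a reaction energy of 5.4 kcal/mol between the minima at the two ends of the path, in electronic energy at ωB97M-V/def2-TZVP//B3LYP-D3(BJ)/def2-SVP in the gas phase. The calculation also records a reaction energy of 4.5 kcal/mol between the minima at the two ends of the path, in electronic energy at B3LYP-D3(BJ)/def2-SVP in the gas phase. The step has a reaction energy of 8.2 kcal/mol between the reactant and the product, each at its lowest located minimum, in electronic energy at ωB97M-V/def2-TZVP//B3LYP-D3(BJ)/def2-SVP in the gas phase. The blind forecast of 4.0 kcal/mol for the reaction energy in electronic energy between the reactant and the product, each at its lowest located minimum at ωB97M-V/def2-TZVP//B3LYP-D3(BJ)/def2-SVP in the gas phase proved 4.2 kcal/mol too low.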